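`F[C:6](=[CH2:4])[CH:7]=[O:8].CCO[CH:3]=[CH2:2]`

Look at the two molecules with me, and begin where the forecaster began. The forecaster thought at once of a cycloaddition in which a four-atom chain meets a two-carbon unit. What can you read off the drawing yourself? The chain runs from the methylene carbon C4 through the fluorine-bearing C6 and the aldehyde carbon C7 to the oxygen O8. The other molecule offers C2 and C3, and C3 carries the ethoxy group. Two bonds form, C4-C2 and O8-C3, and the product holds a six-membered ring with one oxygen in it. To fix the names, partner A is `[CH2:4]=[C:6](F)[CH:7]=[O:8]`, which bears C4, C6, C7 and O8, and partner B is `[CH2:2]=[CH:3]OCC`, which bears C2 and C3.

How did the reasoning go from there? The forecaster reasoned that the ethoxy oxygen pushes electron density onto C2, so that C2 would be the nucleophilic end. It thought that fluorine and carbonyl group should make C4 the most electrophilic site. The saddle point was therefore expected to look like a beginning attack of C2 on C4, while O8 would approach C3 only from a long distance. The forecaster argued that the partners are matched in polarity, and that the fluorine would pull the acceptor orbital down further. The barrier should then be a moderate one for a cycloaddition. With one new bond partly made and the other scarcely started, the forecaster concluded that the transition state would lie early on the path.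

Now to the calculation, beginning with geometry. The reacting atoms form a ring of six at the saddle point, in the endo arrangement, and the path runs in one stage. What is the carbon-carbon distance there? The optimised structure has C4-C2 at 1.93 Å at the transition state. The forecast of 2.12 Å for C4-C2 was 0.19 Å too long. And the oxygen end? The same structure shows O8-C3 at 2.53 Å. On that contact, the forecast of 2.65 Å for O8-C3 was 0.12 Å too long, which counts as a hit. For scale, the finished ring has C4-C2 at 1.53 Å at the product end of the path and O8-C3 at 1.44 Å.

How far have the two bonds come? You need one convention before the answer: bond orders are Wiberg bond orders in the IAO basis and charges are IAO charges, at B3LYP-D3(BJ)/def2-SVP. By that measure C4-C2 has made 54% of its change in bond order at the transition state, and O8-C3 has made 17% of its change in bond order. The vibration that carries the system over the top tells you where the motion sits: C4-C2 makes up 92% of the stretching of the two forming bonds in the imaginary mode. Electrons move between the molecules too, and partner A has taken up 0.29 e of charge at the transition state. You can follow this on the oxygen, which goes from -0.39 e on O8 at the reactant end of the path to -0.50 e on O8 at the transition state. Computed over both contacts, on average the two forming bonds stand at 35% of their change in bond order. As to the place of the saddle point on the path, the blind forecast that the transition state would be early holds: the transition state is early.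

That leaves the energies, and here too a convention comes in front: energies are given in electronic energy at ωB97M-V/def2-TZVP//B3LYP-D3(BJ)/def2-SVP in the gas phase, unless something else is named, and a barrier is counted from the separated molecules. What does bending the molecules cost? In the calculation the electronic distortion energy of partner A at B3LYP-D3(BJ)/def2-SVP in the gas phase, 17.6 kcal/mol, is larger than that of partner B, 12.1 kcal/mol. Against that cost stands an electronic interaction energy of -17.9 kcal/mol between the two distorted partners at the transition state at B3LYP-D3(BJ)/def2-SVP in the gas phase. Across the whole reaction the calculation finds a reaction energy of -33.2 kcal/mol in electronic energy between the separate, relaxed molecules of the two sides at ωB97M-V/def2-TZVP//B3LYP-D3(BJ)/def2-SVP in the gas phase. And how high is the climb? It comes out as a 19.8 kcal/mol barrier in electronic energy above the separated molecules at ωB97M-V/def2-TZVP//B3LYP-D3(BJ)/def2-SVP in the gas phase. The blind forecast of 19.0 kcal/mol for the barrier in electronic energy above the separated molecules at ωB97M-V/def2-TZVP//B3LYP-D3(BJ)/def2-SVP in the gas phase was 0.8 kcal/mol too low, which counts as a hit.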